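The ring of atoms in which the bonds change at the saddle point of `[H]/N=[C:5](/O)[C:7](C)(C)[C:3](N)=[O:1]>>[H]/N=[C:5](/O)[C:3]1(N)[O:1][C:7]1(C)C` has four members: C3, C5, C7 and O1. The class of this step gathers steps that start from one molecule, drawn from two public data sets and recomputed at one level, in each of which, as here, a carbon-carbon bond forms, a carbon-oxygen bond forms, a carbon-carbon bond breaks and a carbon-oxygen double bond becomes a single bond. The class takes in which changing bonds share an atom and leaves out all else in a structure; in size the members go up to 10 non-hydrogen atoms. The reactant is one open-chain molecule with three carbons in a row: C5, C7 and C3. C7, the central carbon, is quaternary, bonded to C5, to C3 and to two methyl groups. C3 is the carbonyl carbon of a primary amide: it holds O1 by a double bond and bears an amino group. C5 bears a hydroxyl group and is double-bonded to a nitrogen that carries one hydrogen, which makes this end the tautomer of a second amide group. Every side of the ring of reacting atoms carries a change. C3-C5 forms and C7-C5 breaks, so C5, with its hydroxyl group and its nitrogen, ends up attached to C3 in place of C7. C5 is the atom shared by these two bonds. O1 is the atom shared by the other two: C7-O1 forms, and C3-O1 drops to a single bond. New in the product is a three-membered ring of C3, O1 and C7, in which the oxygen bridges the two carbons. C3 now bears O1, C7, C5 and the amino group, and C7 bears O1, C3 and the two methyl groups. In this class one molecule passes through the saddle point; level, geometries and harmonic frequencies: B3LYP-D3(BJ)/def2-SVP, gas phase; both barriers count from the minimum at the reactant end of the path. To the electronic barrier is added the change in zero-point energy, the energy that a molecule's vibrations keep even at absolute zero. This step's barrier: 87.1 kcal/mol in electronic energy, 82.9 kcal/mol with zero-point energy; the correction is -4.2 kcal/mol. -2.3 kcal/mol is the median correction over 118 of the class's steps, and -3.8 kcal/mol to -1.5 kcal/mol holds four in five of them; the step told here lies under that range. An estimate for a further step of the class: its electronic barrier with 2.3 kcal/mol taken off, give or take 1.5 kcal/mol; at least four counted steps in five bear that out. The rule's answer for this step is 84.8 kcal/mol, the calculated barrier 82.9 kcal/mol; they part by 1.9 kcal/mol: outside the margin.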